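What happens at the reacting atoms of the step `NC(=O)c1c(F)ccc(OCc2nc(-c3ccc(Cl)cc3)c(C[OH:4])o2)c1F.CN(C)c1cc[n+:2]([C:9](C)=O)cc1.CC(C)C(=O)[O-:8]>>C[C:9](=O)[O:4]Cc1oc(COc2ccc(F)c(C(N)=O)c2F)nc1-c1ccc(Cl)cc1.CC(C)C(=O)[OH:8].CN(C)c1cc[n:2]cc1`, and how high is its barrier?

C9 is the carbonyl carbon of an acetyl group: it bears a methyl group and a doubly bonded oxygen, and it is bonded to N2. N2 is the ring nitrogen of the positively charged pyridinium, and the dimethylamino group stands opposite N2 on that ring. O4 is the hydroxyl oxygen of a hydroxymethyl group on the oxazole ring of the substrate, and it carries H4. O8 is an oxygen of the isobutyrate, which bears the negative charge on its carboxylate group. At the acetyl carbon, O4-C9 forms and C9-N2 breaks. At the proton, H4-O8 forms and O4-H4 breaks.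

The drawing shows an acyl transfer from an acyl pyridinium ion to an alcohol, with a carboxylate taking the proton.

The forecaster saw the drawings, the bonds that change, the method and what was asked, and no number. The forecaster pictured the reactants as a tightly bound ion pair. It reasoned that the step should pay for pulling the carboxylate off the cation and for bending C9 from planar toward tetrahedral. The forecaster thought the acetyl carbon should be very electrophilic and the aminopyridine a fine leaving group. It reasoned that the isobutyrate should be a far stronger base in the gas phase and should take H4 readily as O4 closed on C9. The forecaster argued that the charges should cancel as the ion pair collapsed to neutral species. It judged that these points should set the height of the barrier.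

Now the transition state. GFN2-xTB yielded the Wiberg bond orders. The forecaster expected H4 to be largely handed over to O8 in the transition state. It reasoned that O8 should bind H4 better once C9 quenched the alkoxide character on O4. The forecaster expected O4-C9 to be partly formed there.

The optimised transition state has 2.15 Å for O4-C9 and 1.23 Å for H4-O8 and 1.50 Å for C9-N2 and 1.18 Å for O4-H4 at the transition state. The forecast of 1.75 Å for O4-C9 is 0.40 Å shorter than the calculated value. The forecast of 1.10 Å for H4-O8 is 0.13 Å shorter than the calculated value. For comparison, the reactants have C9-N2 measuring 1.47 Å at the path's start and an O4-H4 distance of 1.00 Å at the reactant end. The products have O4-C9 of length 1.37 Å at the product end of the path and an H4-O8 distance of 0.98 Å in the path's last minimum. At the acetyl carbon, the computation returns an O4-C9 bond order of 0.21 at the saddle beside a C9-N2 bond order of 0.86. At the proton, the same structure has an O4-H4 bond order of 0.43 beside an H4-O8 bond order of 0.41.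

Now the energy. Gas-phase electronic energy is meant, measured from the path's first minimum; at the start of the path the molecules lie together as a single complex. OrbMol v2 (a neural network potential) provided both geometries and energies. The potential was fitted to ωB97M-V/def2-TZVPD. A small network taught on like steps at the potential's target DFT level adjusted the electronic energies and left the geometries unchanged. The climb comes out as an activation barrier of 10.7 kcal/mol. The blind guess of 11.0 kcal/mol for the barrier lies 0.3 kcal/mol over the calculated value. For the whole step, the calculation gives a reaction energy that comes to -11.6 kcal/mol, from the first minimum to the last, with the products still together as one complex. A single arrangement and conformer of the partners was followed, and a lower one is not ruled out. The electronic energies contain no zero-point energy, and a hydrogen moves in this step. The path ends with the pyridine off the carbon, and a shallow adduct in between cannot be ruled out at the reference level.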